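The bonds that have to be made and broken in this step are named by the atom labels of the reaction `CC[CH:6]=[N+:7]=[N-:9].C[C:8]([N+](=O)[O-])=[CH2:4]>>CC[C@H:6]1[N:7]=[N:9][CH2:4][C@:8]1(C)[N+](=O)[O-]`. On the left stand two molecules, the diazo compound `CCC=[N+]=[N-]` and the alkene `C=C(C)[N+](=O)[O-]`; on the right stands one, `CC[C@H]1N=NC[C@]1(C)[N+](=O)[O-]`. As drawn, from left to right, this step is a 1,3-dipolar cycloaddition of a diazo compound to an alkene.

Two bonds form, C6-C8 and N9-C4, and no bond breaks. C6-N7 drops to a single bond, and C8-C4 drops to a single bond. N7-N9 is drawn as a double bond on each side of the arrow.

The diazo compound brings the chain of C6, N7 and N9. C6 carries an ethyl group and one hydrogen and is doubly bonded to N7, and N9 stands at the end of the chain. As drawn, N7 bears a formal positive charge and N9 a formal negative charge. The alkene brings C8 and C4. C4 is a methylene end with two hydrogens. C8 carries a methyl group and a nitro group, whose nitrogen is bonded directly to C8, and it has no hydrogen of its own. The reacting carbon of the diazo compound therefore bears the ethyl group, and the substituted carbon of the alkene bears the methyl and nitro groups.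

The product holds a ring of five atoms, running C6, N7, N9, C4, C8 and back to C6, with one nitrogen-nitrogen double bond in it. N7 and N9 carry no formal charge there; N7 is bonded to C6, and N9 is bonded to C4. C6 now bears the ethyl group, one hydrogen, N7 and C8. C8 bears the methyl group, the nitro group, C4 and C6. C4 is a methylene group between N9 and C8. The product is drawn with a defined configuration at C6 and at C8. At the saddle point, the reacting atoms C6, N7, N9, C4 and C8 form a ring of five atoms.

Counted from the complex of the two partners, the energies are electronic, at B3LYP-D3(BJ)/def2-SVP in the gas phase; how far a bond has come is measured by the share made of its change in Wiberg bond order from end to end of the path. The barrier comes to 13.3 kcal/mol, the reaction energy to -27.2 kcal/mol. The saddle point in numbers: C6-C8 2.31 Å (bond order 0.30) and N9-C4 2.12 Å (bond order 0.38). The 657 steps of its class, computed alike, have a median of 34% for how far the two forming bonds have come at the saddle point, and eight of ten lie between 27% and 39%; here it is 34% on the mean: this step lies inside that span. These steps split at their median reaction energy, -23.3 kcal/mol: the more downhill half has its saddle points at a median of 32%, the other half at 37%: in this class the bonds have come less far at the saddle points of the more downhill steps; this step is of the more downhill half. Its class beside two others computed alike, in the order of their median reaction energies; each gives that median and the median of how far the bonds have come at the saddle points: 57 steps of the kind a 1,3-dipolar cycloaddition of an azomethine imine to an alkyne: -58.7 kcal/mol, 24%; this step's own class, 657 steps: -23.3 kcal/mol, 34%; 74 steps of the kind a loss of dinitrogen from a 2,5-disubstituted tetrazole to a nitrile imine: +20.4 kcal/mol, 68%. Within 7 points of the median of this step's class: there lie eight of ten or more of its steps, and so much a next step of the class has to allow for; less far the more downhill that next step is. For steps of this kind the more reliable ωB97M-V/def2-TZVP puts the reaction energy about 8 kcal/mol lower than B3LYP-D3(BJ)/def2-SVP does, which would make it about -35 kcal/mol for this step. At ωB97M-V/def2-TZVP the median reaction energy for this step's class would be about -31 kcal/mol in place of -23.3 kcal/mol.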